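`C[C:7]12[C:5](=O)[N:6]1[CH:2]2N`

A methyl group on C7, a carbonyl group at C5, and an amino group and one hydrogen on C2: that is what surrounds the reacting atoms in `C[C:7]12[C:5](=O)[N:6]1[CH:2]2N>>C[C:7](=[C:5]=O)/[N:6]=[CH:2]/N`. Its class: steps of two public data sets, computed anew, in which bonds between the same elements form, break and change their order in the same pattern.

The starting material `C[C:7]12[C:5](=O)[N:6]1[CH:2]2N` is a neutral bicyclic compound with no formal charges. Nitrogen N6 carries no hydrogen, and its three bonds all lie in the ring system: one to C5, one to C7 and one to C2. C7 has four bonds to heavy atoms: the methyl carbon, C5, N6 and C2. Two three-membered rings are drawn here. One is made of C7, C5 and N6 and holds the carbonyl group, which makes it a lactam with N6 as the amide nitrogen. The other is made of C7, N6 and C2. The two rings share the C7-N6 bond. The amino nitrogen on C2 and the methyl group on C7 stand outside both rings.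

Two bonds break in this step, one from each ring. C7-C2 breaks, and N6-C5 breaks, which takes the carbonyl carbon off the nitrogen. No bond forms as drawn between atoms that were apart. C7-C5 rises to a double bond, and C2-N6 rises to a double bond. The product `C[C:7](=[C:5]=O)/[N:6]=[CH:2]/N` is an open chain with two new units in it: a ketene, in which C5 bears the oxygen and C7 bears the methyl group and N6, and an amidine unit, in which C2 keeps its hydrogen and its amino group.

Geometries from B3LYP-D3(BJ)/def2-SVP; on them electronic energies in the gas phase, barriers from the minimum at the reactant end of the path. The barrier of this step: 22.3 kcal/mol at B3LYP/def2-SVP; 22.2 kcal/mol at B3LYP-D3(BJ)/def2-SVP; the move, -0.1 kcal/mol. The class's own record, 85 steps computed alike: a median move of -0.5 kcal/mol, eight of ten from -0.8 kcal/mol to +0.1 kcal/mol: this step lies inside that span. A small median move, -0.5 kcal/mol: what counts on a next step of this class computed alike is the allowance, 0.6 kcal/mol around the barrier at B3LYP/def2-SVP with the median added: it held in eight of ten or more of these steps. This step's own sum, 21.8 kcal/mol, misses its barrier at B3LYP-D3(BJ)/def2-SVP by 0.4 kcal/mol: within the allowance; taken as it is, the barrier at B3LYP/def2-SVP misses that at B3LYP-D3(BJ)/def2-SVP by 0.1 kcal/mol; this step is itself among the 85 steps counted.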